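Let us put the whole step on the board and read it slowly: `c1cc([C:7]2=[CH:8][CH2:9]O[CH2:1]2)co1>>c1cc(-[c:7]2[cH:8][cH:9]o[cH:1]2)co1.[H][H]`. The reactant, `[CH:8]1=[C:7](c2ccoc2)[CH2:1]O[CH2:9]1`, is a five-membered ring with one oxygen and one carbon-carbon double bond, and it carries a furan ring as a substituent. Now we look at what sits on each reacting atom. C1 and C9 each stand next to the ring oxygen, and each carries two hydrogens; of these, H1 on C1 and H9 on C9 are the two that leave. C7 holds the furan ring and is bonded to C1. C8 holds one hydrogen and is bonded to C9. C7 and C8 share the double bond as drawn. C1 and C9 have no bond to each other: the ring oxygen joins them on one side, and C7 and C8 join them on the other.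

The step drawn here, read from left to right, is a loss of dihydrogen from a five-membered ring (a 1,4-elimination across the ring).

What has to change can be read from the two sides of the arrow. H1-C1 breaks, C9-H9 breaks, and H1-H9 forms, which gives dihydrogen. Inside the ring, C1-C7 and C8-C9 gain double-bond character, and C7-C8 drops to a single bond. The attached furan ring has no bond on the list of those that change, and the other product is `c1cc(-c2ccoc2)co1`. We are going to talk about bond orders on the way, and bond orders are Wiberg bond orders in the IAO basis.

So we have three things to ask. Where on the path does the transition state lie? Do C9-H9 and H1-C1 change together, or one after the other? And how high is the climb to the saddle point?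

We fix our terms for the walk along the path: unless something else is named, an energy here is an electronic energy at B3LYP-D3(BJ)/def2-SVP in the gas phase, and a barrier is counted from the minimum at the reactant end of the path.

We go to the saddle point and look at three bonds in the molecule there: the one that forms between the two hydrogens, and the two that break at C1 and C9. At 37% of the stretch of the path in which the bonds change the electronic energy at B3LYP-D3(BJ)/def2-SVP in the gas phase is 51.2 kcal/mol above the minimum at the reactant end of the path, with H1-H9 at 1.06 Å (bond order 0.42), H1-C1 at 1.50 Å (0.47), C9-H9 at 1.52 Å (0.45). That gives us the place of the transition state on the path: judged by how far the bond changes have come, the transition state is central. The climb to this saddle point comes out as a barrier in electronic energy above the minimum at the reactant end of the path at B3LYP-D3(BJ)/def2-SVP in the gas phase that comes to 51.2 kcal/mol. Beside it stands a barrier in electronic energy above the minimum at the reactant end of the path at ωB97M-V/def2-TZVP//B3LYP-D3(BJ)/def2-SVP in the gas phase that comes to 54.0 kcal/mol.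

Now the two breaking bonds as a pair, since the ring has one on each side of its oxygen. H1-C1 reaches half of its change at 37% of the stretch of the path in which the bonds change, and C9-H9 reaches half of its change at 37% of that stretch. Along the whole path, along the path C9-H9 and H1-C1 change together. And what of the path as a whole? Along the path the bonds change in one stage.

We walk on past the saddle point and look again at the pair of hydrogens, and at what still links each of them to its old carbon, C1 or C9. At 97% of the stretch of the path in which the bonds change the electronic energy at B3LYP-D3(BJ)/def2-SVP in the gas phase is 24.0 kcal/mol above the minimum at the reactant end of the path, with H1-H9 at 0.77 Å (bond order 0.93), H1-C1 at 2.10 Å (0.05), C9-H9 at 2.13 Å (0.04).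

The point at 97% of that stretch is not the path's end: its energy stands 11.8 kcal/mol above the minimum at the product end of the path. The step carries a 12.2 kcal/mol reaction energy in electronic energy between the minima at the two ends of the path at B3LYP-D3(BJ)/def2-SVP in the gas phase.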